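The structures as drawn, `O=[C:2]=[CH:1]Br.CC(C)OC[CH:5]=[O:4]>>CC(C)OC[C@@H:5]1[C@H:1](Br)[C:2](=O)[O:4]1`, put a bromine atom and a hydrogen on C1, which is doubly bonded to C2, and C2 carries the ketene oxygen. On the other partner C5 is the aldehyde carbon and O4 the aldehyde oxygen; C5 bears a hydrogen and a methylene group, which leads on to an ether oxygen with an isopropyl group. As drawn, from left to right, this step is a [2+2] cycloaddition of a ketene with a carbonyl compound to a beta-lactone. C1-C5 forms and C2-O4 forms, while C1-C2 drops to a single bond and C5-O4 drops to a single bond.

From these structures alone, the forecaster reasoned that the bromine would stabilise the charge developing on the ketene fragment. It thought that the bromine would also make the ketene a better electrophile. The uncatalysed step should still have to pay for twisting the two pi systems into an orthogonal approach and for building up charge. The forecaster concluded that the barrier should lie somewhat below that of an unactivated ketene with an aldehyde.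

For the numbers that follow, energies are given in electronic energy at ωB97M-V/def2-TZVP//B3LYP-D3(BJ)/def2-SVP in the gas phase, unless something else is named, and a barrier is counted from the separated molecules. The calculation arrives at a barrier of 24.3 kcal/mol in electronic energy above the separated molecules at ωB97M-V/def2-TZVP//B3LYP-D3(BJ)/def2-SVP in the gas phase. The blind forecast of 27.0 kcal/mol for the barrier in electronic energy above the separated molecules at ωB97M-V/def2-TZVP//B3LYP-D3(BJ)/def2-SVP in the gas phase came out 2.7 kcal/mol too high.

The next kind of energy brings a barrier of 26.0 kcal/mol in electronic energy with zero-point energy above the separated molecules at ωB97M-V/def2-TZVP//B3LYP-D3(BJ)/def2-SVP in the gas phase. The enthalpy of activation is the difference in enthalpy between the saddle point and the starting point, with the zero-point and thermal energy of the molecules included. The corresponding figure is a barrier of 25.1 kcal/mol in enthalpy above the separated molecules at ωB97M-V/def2-TZVP//B3LYP-D3(BJ)/def2-SVP in the gas phase. Next stands a barrier of 39.4 kcal/mol in free energy (harmonic, 1 atm) above the separated molecules at ωB97M-V/def2-TZVP//B3LYP-D3(BJ)/def2-SVP in the gas phase. A second treatment of the low modes gives a barrier of 40.0 kcal/mol in free energy (low modes after Grimme, 1 atm) above the separated molecules at ωB97M-V/def2-TZVP//B3LYP-D3(BJ)/def2-SVP in the gas phase. The standard state comes next, with a barrier of 37.5 kcal/mol in free energy (harmonic, 1 M) above the separated molecules at ωB97M-V/def2-TZVP//B3LYP-D3(BJ)/def2-SVP in the gas phase. Its counterpart is a barrier of 38.1 kcal/mol in free energy (low modes after Grimme, 1 M) above the separated molecules at ωB97M-V/def2-TZVP//B3LYP-D3(BJ)/def2-SVP in the gas phase.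

All of these figures start from the separated molecules. The count can also begin elsewhere. From there the calculation places a barrier of 26.6 kcal/mol in electronic energy above the complex of the two partners at ωB97M-V/def2-TZVP//B3LYP-D3(BJ)/def2-SVP in the gas phase. The same zero in free energy yields a barrier of 31.1 kcal/mol in free energy (harmonic, 1 M) above the complex of the two partners at ωB97M-V/def2-TZVP//B3LYP-D3(BJ)/def2-SVP in the gas phase.

The step ends at the lactone `CC(C)OC[C@H]1OC(=O)[C@H]1Br`, which holds a four-membered ring. The forecaster reasoned that trading two pi bonds for two sigma bonds should be strongly favourable, but that the four-membered lactone and the lost stabilisation of the ketene should eat a good part of that gain.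

The two sides show a -38.5 kcal/mol reaction energy in electronic energy between the separate, relaxed molecules of the two sides at ωB97M-V/def2-TZVP//B3LYP-D3(BJ)/def2-SVP in the gas phase. The blind forecast of -24.0 kcal/mol for the reaction energy in electronic energy between the separate, relaxed molecules of the two sides at ωB97M-V/def2-TZVP//B3LYP-D3(BJ)/def2-SVP in the gas phase came out 14.5 kcal/mol too high. The path shows a -31.5 kcal/mol reaction energy in electronic energy between the minima at the two ends of the path at ωB97M-V/def2-TZVP//B3LYP-D3(BJ)/def2-SVP in the gas phase. The geometry level yields a -30.0 kcal/mol reaction energy in electronic energy between the minima at the two ends of the path at B3LYP-D3(BJ)/def2-SVP in the gas phase.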